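A: Here is the step: `C/[CH:9]=[CH:3]/[CH+][C:2](F)=[CH2:4]>>C[C@@H:9]1[CH2:4][C+:2](F)C=[CH:3]1`

B: Which bonds have to change?

A: C4-C9 forms, and no bond is drawn as breaking. C4-C2 drops to a single bond. C3-C9 drops to a single bond as well, and the bond between C3 and the unlabelled CH carbon rises to a double bond. In the product, the formal positive charge stands on C2, which carries the fluorine.

B: What class does that make it?

A: As drawn, from left to right, this step is a 4 pi electrocyclic ring closure of a pentadienyl cation.

B: Then what is open? How high is the saddle point? What does each kind of energy do to that number? What do other levels give on the same geometries? And what does a continuum medium do?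

A: The convention comes first. The level is ωB97M-V/def2-TZVP//B3LYP-D3(BJ)/def2-SVP in the gas phase and the energies are given in electronic energy, unless something else is named; a barrier is counted from the reactant at its lowest located minimum. The calculation places the step at a barrier in electronic energy above the reactant at its lowest located minimum at ωB97M-V/def2-TZVP//B3LYP-D3(BJ)/def2-SVP in the gas phase that comes to 12.3 kcal/mol.

B: That is the bare electronic energy. What comes next?

A: Zero-point energy is the vibrational energy that a molecule keeps even in its lowest vibrational state. With it included, the step shows a barrier in electronic energy with zero-point energy above the reactant at its lowest located minimum at ωB97M-V/def2-TZVP//B3LYP-D3(BJ)/def2-SVP in the gas phase that comes to 12.1 kcal/mol.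

B: And enthalpy?

A: Here the step has a barrier in enthalpy above the reactant at its lowest located minimum at ωB97M-V/def2-TZVP//B3LYP-D3(BJ)/def2-SVP in the gas phase that comes to 11.4 kcal/mol.

B: Free energy?

A: The harmonic treatment gives a barrier in free energy (harmonic, 1 atm) above the reactant at its lowest located minimum at ωB97M-V/def2-TZVP//B3LYP-D3(BJ)/def2-SVP in the gas phase that comes to 13.0 kcal/mol. Its counterpart at the other standard state gives a barrier in free energy (harmonic, 1 M) above the reactant at its lowest located minimum at ωB97M-V/def2-TZVP//B3LYP-D3(BJ)/def2-SVP in the gas phase that comes to 13.0 kcal/mol.

B: And the treatment of the low modes?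

A: That brings a barrier in free energy (low modes after Grimme, 1 atm) above the reactant at its lowest located minimum at ωB97M-V/def2-TZVP//B3LYP-D3(BJ)/def2-SVP in the gas phase that comes to 12.9 kcal/mol. At the other standard state, it brings a barrier in free energy (low modes after Grimme, 1 M) above the reactant at its lowest located minimum at ωB97M-V/def2-TZVP//B3LYP-D3(BJ)/def2-SVP in the gas phase that comes to 12.9 kcal/mol.

B: Now keep the geometries and vary the level.

A: With the saddle point and the minima on both sides kept as optimised at B3LYP-D3(BJ)/def2-SVP, the barrier in electronic energy above the reactant at its lowest located minimum in the gas phase comes to 15.2 kcal/mol at B3LYP-D3(BJ)/def2-SVP, 12.7 kcal/mol at PBE0-D3(BJ)/def2-TZVP, 13.7 kcal/mol at ωB97X-D/def2-SVP, 13.6 kcal/mol at ωB97X-D/def2-TZVP and 12.3 kcal/mol at ωB97M-V/def2-TZVP.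

B: How does each compare with the level of the geometries?

A: Take them in turn. First, set against B3LYP-D3(BJ)/def2-SVP, PBE0-D3(BJ)/def2-TZVP//B3LYP-D3(BJ)/def2-SVP lowers the barrier, counted from the reactant at its lowest located minimum, by 2.5 kcal/mol, both in electronic energy in the gas phase. Next, set against B3LYP-D3(BJ)/def2-SVP, ωB97X-D/def2-SVP//B3LYP-D3(BJ)/def2-SVP lowers the barrier, counted from the reactant at its lowest located minimum, by 1.5 kcal/mol, both in electronic energy in the gas phase. Then, set against B3LYP-D3(BJ)/def2-SVP, ωB97X-D/def2-TZVP//B3LYP-D3(BJ)/def2-SVP lowers the barrier, counted from the reactant at its lowest located minimum, by 1.6 kcal/mol, both in electronic energy in the gas phase.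

B: And the continuum media?

A: There are four treatments to go through. First, going from the gas phase to a conductor-like polarizable continuum model of acetonitrile at B3LYP-D3(BJ)/def2-SVP, in electronic energy, lowers the barrier, counted from the reactant at its lowest located minimum, by 1.9 kcal/mol. Second, going from the gas phase to the SMD (solvation model based on density) continuum model of acetonitrile at B3LYP-D3(BJ)/def2-SVP, in electronic energy, lowers the barrier, counted from the reactant at its lowest located minimum, by 2.3 kcal/mol.

B: And the other solvent?

A: Third, going from the gas phase to a conductor-like polarizable continuum model of toluene at B3LYP-D3(BJ)/def2-SVP, in electronic energy, lowers the barrier, counted from the reactant at its lowest located minimum, by 1.2 kcal/mol. Fourth, going from the gas phase to the SMD (solvation model based on density) continuum model of toluene at B3LYP-D3(BJ)/def2-SVP, in electronic energy, lowers the barrier, counted from the reactant at its lowest located minimum, by 1.4 kcal/mol.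

B: Where does the step lead?

A: The step has a -29.7 kcal/mol reaction energy in electronic energy between the minima at the two ends of the path at ωB97M-V/def2-TZVP//B3LYP-D3(BJ)/def2-SVP in the gas phase.

B: And on the level of the geometries?

A: The path shows a -24.2 kcal/mol reaction energy in electronic energy between the minima at the two ends of the path at B3LYP-D3(BJ)/def2-SVP in the gas phase.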